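Start with the bonds that have to be made and broken in this reaction: `C[CH:6]=[C:1]=O.CC(C)[C:8](C)=[C:9]=O>>CC(C)[C@:8]1(C)[C:1](=O)[C@@H:6](C)[C:9]1=O`. Two bonds form, C6-C9 and C1-C8. C6-C1 drops to a single bond, and so does C8-C9. What does that do to the skeleton? Each new bond joins the carbonyl carbon of one molecule to the substituted carbon of the other. Read the product and you find C8, C1, C6 and C9 in a four-membered ring, with C1 and C9 still carrying their oxygens and facing each other across the ring. C6 keeps its methyl group and its hydrogen, and C8 keeps its methyl and isopropyl groups. The step drawn here, read from left to right, is a [2+2] cycloaddition of two ketenes to a cyclobutane-1,3-dione.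

Where does the energy come from? The saddle point and the minima on both sides were optimised at B3LYP-D3(BJ)/def2-SVP, and every other level you will meet here is a single point on those geometries. So you have three open questions. How high is the barrier at the geometry's own level? What does each single point give? How large is each shift against the geometry's own level?

Let us fix the convention. Unless something else is named, an energy here is an electronic energy at B3LYP-D3(BJ)/def2-SVP in the gas phase, and a barrier is counted from the separated molecules.

Take the geometry's own level. The calculation finds a 17.6 kcal/mol barrier in electronic energy above the separated molecules at B3LYP-D3(BJ)/def2-SVP in the gas phase. Swap the basis set and keep the rest, and you have a 17.0 kcal/mol barrier in electronic energy above the separated molecules at B3LYP-D3(BJ)/6-31G(d)//B3LYP-D3(BJ)/def2-SVP in the gas phase. A new functional on that basis set brings a 20.3 kcal/mol barrier in electronic energy above the separated molecules at M06-2X/6-31G(d)//B3LYP-D3(BJ)/def2-SVP in the gas phase. The next functional comes with two basis sets. Take one of the two: the step has a 21.1 kcal/mol barrier in electronic energy above the separated molecules at ωB97X-D/6-311+G(d,p)//B3LYP-D3(BJ)/def2-SVP in the gas phase. Its partner basis set brings a 22.6 kcal/mol barrier in electronic energy above the separated molecules at ωB97X-D/def2-TZVP//B3LYP-D3(BJ)/def2-SVP in the gas phase. The last single point gives a 22.0 kcal/mol barrier in electronic energy above the separated molecules at ωB97M-V/def2-TZVP//B3LYP-D3(BJ)/def2-SVP in the gas phase.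

And the two ends of the step, the separated ketenes and the dione? Go through the levels in the same order. The geometry's own level has a reaction energy of -32.1 kcal/mol in electronic energy between the separate, relaxed molecules of the two sides at B3LYP-D3(BJ)/def2-SVP in the gas phase. The swapped basis set brings a reaction energy of -32.8 kcal/mol in electronic energy between the separate, relaxed molecules of the two sides at B3LYP-D3(BJ)/6-31G(d)//B3LYP-D3(BJ)/def2-SVP in the gas phase. Next stands a reaction energy of -35.3 kcal/mol in electronic energy between the separate, relaxed molecules of the two sides at M06-2X/6-31G(d)//B3LYP-D3(BJ)/def2-SVP in the gas phase. The pair of single points that share a functional has a reaction energy of -33.9 kcal/mol in electronic energy between the separate, relaxed molecules of the two sides at ωB97X-D/6-311+G(d,p)//B3LYP-D3(BJ)/def2-SVP in the gas phase. Its second member brings a reaction energy of -31.3 kcal/mol in electronic energy between the separate, relaxed molecules of the two sides at ωB97X-D/def2-TZVP//B3LYP-D3(BJ)/def2-SVP in the gas phase. The last single point gives a reaction energy of -31.9 kcal/mol in electronic energy between the separate, relaxed molecules of the two sides at ωB97M-V/def2-TZVP//B3LYP-D3(BJ)/def2-SVP in the gas phase.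

Now back to the saddle point, for the third question. How large is each shift, level by level? Begin with the swapped basis set: in electronic energy in the gas phase, the change from B3LYP-D3(BJ)/def2-SVP to B3LYP-D3(BJ)/6-31G(d)//B3LYP-D3(BJ)/def2-SVP moves the barrier, counted from the separated molecules, by 0.7 kcal/mol, which counts as about the same. Next comes the new functional: in electronic energy in the gas phase, the change from B3LYP-D3(BJ)/def2-SVP to M06-2X/6-31G(d)//B3LYP-D3(BJ)/def2-SVP raises the barrier, counted from the separated molecules, by 2.7 kcal/mol. What about the pair? For its opening member, in electronic energy in the gas phase, the change from B3LYP-D3(BJ)/def2-SVP to ωB97X-D/6-311+G(d,p)//B3LYP-D3(BJ)/def2-SVP raises the barrier, counted from the separated molecules, by 3.5 kcal/mol. For its second member, in electronic energy in the gas phase, the change from B3LYP-D3(BJ)/def2-SVP to ωB97X-D/def2-TZVP//B3LYP-D3(BJ)/def2-SVP raises the barrier, counted from the separated molecules, by 4.9 kcal/mol. That leaves one single point, and there in electronic energy in the gas phase, the change from B3LYP-D3(BJ)/def2-SVP to ωB97M-V/def2-TZVP//B3LYP-D3(BJ)/def2-SVP raises the barrier, counted from the separated molecules, by 4.4 kcal/mol.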